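The forecaster saw the drawn structures, the bonds that change, the level and the medium, and it saw no number from the calculation. Partner A is `[CH2-:9]/[NH+:2]=[CH:6]\NC`, which bears N2, C6 and C9, and partner B is `[CH4:4]`, which bears H4 and C4. Partner A has C6 doubly bonded to N2 and carrying a methylamino group, N2 with a formal positive charge, and C9 as a methylene end with a formal negative charge. C9-C4 forms, C6-H4 forms and C4-H4 breaks, so two bonds form and one breaks, and C6-N2 drops to a single bond. The product is an open chain with an ethyl group on N2 and the former H4 on C6.

The forecaster reasoned that methane would be the worst sort of partner for this step. It argued that the carbon-hydrogen bond would be strong and nonpolar, and it assumed no low-lying acceptor orbital would be on offer. The forecaster concluded that neither the hydrogen transfer to C6 nor the attack of C9 on C4 would get much help. It thought the amino group on C6 would make that end less electrophilic. It also judged that the reactive, high-energy partner A would keep the barrier within reach. From these points the forecaster inferred a figure for the barrier above the complex. The forecaster reasoned that methane would have to distort a good deal, and it reasoned that both new bonds would have to be well developed before the strong bond gave way. The forecaster pictured H4 sitting between C4 and C6, and it guessed a length for C6-H4 and one for C9-C4. It concluded that the transition state would be central.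

In the calculation, the path runs in one stage. Next comes the energy. Unless something else is named, an energy here is an electronic energy at ωB97M-V/def2-TZVP on geometries from B3LYP-D3(BJ)/def2-SVP in the gas phase, and a barrier is counted from the complex of the two partners. The bill at the saddle point splits into what each partner pays and what their contact returns. The 23.9 kcal/mol of electronic energy to distort partner A, the 41.4 kcal/mol of electronic energy to distort partner B and the electronic interaction energy of -31.0 kcal/mol between them add up to the barrier of 34.3 kcal/mol in electronic energy above the separated molecules at B3LYP-D3(BJ)/def2-SVP in the gas phase. The climb comes out as a 39.6 kcal/mol barrier in electronic energy above the complex of the two partners at ωB97M-V/def2-TZVP//B3LYP-D3(BJ)/def2-SVP in the gas phase. The blind forecast of 40.0 kcal/mol for the barrier in electronic energy above the complex of the two partners at ωB97M-V/def2-TZVP//B3LYP-D3(BJ)/def2-SVP in the gas phase came out 0.4 kcal/mol too high, which counts as a hit. The other end of the path brings a -45.9 kcal/mol reaction energy in electronic energy between the minima at the two ends of the path at ωB97M-V/def2-TZVP//B3LYP-D3(BJ)/def2-SVP in the gas phase.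

Now the geometry, one bond at a time. The new carbon-carbon bond comes to C9-C4 at 1.53 Å at the product end of the path, and the saddle point has C9-C4 at 2.56 Å at the transition state. The forecast of 2.25 Å for C9-C4 came out 0.31 Å too short. The new bond from C6 to the travelling hydrogen comes to C6-H4 at 1.11 Å at the product end of the path, and the saddle point has C6-H4 at 1.31 Å at the transition state. The forecast of 1.45 Å for C6-H4 came out 0.14 Å too long. The bond that H4 leaves starts from C4-H4 at 1.10 Å at the reactant end of the path, and the saddle point has C4-H4 at 1.51 Å at the transition state.

Charges and bond orders come next. Bond orders are Wiberg bond orders in the IAO basis and charges are IAO charges, at B3LYP-D3(BJ)/def2-SVP. C9 carries -0.49 e on C9 at the reactant end of the path, then -0.20 e on C9 at the transition state. C4 carries -0.54 e on C4 at the reactant end of the path, then -0.60 e on C4 at the transition state. The saddle point has a C9-C4 bond order of 0.37, a C6-H4 bond order of 0.55 and a C4-H4 bond order of 0.41. The double bond of partner A stands at a C6-N2 bond order of 1.06. Set against both ends of the path, C9-C4 has made 36% of its change in bond order, while C6-H4 has made 59% of its change in bond order and C4-H4 has made 58% of its change in bond order. On average the three forming and breaking bonds stand at 51% of their change in bond order. On the look of the saddle point, the blind forecast that the transition state would be central holds: the transition state is central.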